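How high is the barrier in this step? Start with the drawing. `[Rh+2:6]<-1<-2<-3<-4(<-[cH]5[cH]1[cH]2[cH-]4[cH]53)([O:5]C(C)=[O:4])<-[n:1]1c2c(c(=O)sc1-c1[cH:3]cccc1)c(nn2C(C)(C)C)C>>[Rh+2:6]<-1<-2<-3<-45(<-[n:1]6c(sc(=O)c7c(C)nn(c76)C(C)(C)C)-c6[c:3]5cccc6)(<-[O:5]=C(C)[OH:4])<-[cH]5[cH]4[cH-]3[cH]2[cH]15` What happens here is a metalation of an aromatic carbon by rhodium, with the proton passed to a bound carboxylate. As drawn, Rh6-C3 and H3-O4 form, and C3-H3 breaks. The origin of the geometries and energies is OrbMol v2, which is a neural network potential.

What sits on the metal? The ligands on Rh6 at the start include cyclopentadienyl and acetate. The acetate holds on through O5, and N1 of the fused heterocycle sits on Rh6 as well. Now follow the ring system outward: the carbon next to N1 carries an aryl ring, and C3 is the ortho carbon of that ring, with H3 on it. At the start C3 touches Rh6, although the drawing gives no bond. The start is the form with one carboxylate arm free, and the cost of getting there from the chelate is left out.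

The forecaster saw the drawing, the kind of step and a note on the starting form, and no number. It reasoned that a bare cyclopentadienyl ring left Rh6 with less electron density and less crowding than a permethylated ring, which made the metal fairly electrophilic. With N1 already on the metal, O4 free to swing toward H3 and C3 in contact with Rh6, it judged that the costly opening of the chelate and turning of the aryl ring had largely been paid, leaving a small barrier for a concerted proton transfer. It pictured a fairly central saddle point, with the metal-carbon bond nearly made and the proton roughly shared between C3 and O4. For the end of the step, it weighed a strong metal-aryl bond in the new metallacycle, with acetic acid still held through O5, against ring strain and the tertiary butyl group near N1. Since the start was itself a strained form, it settled on a mildly downhill step.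

Now turn to the calculation. The whole holds one positive charge, and no counterion was included. OrbMol v2 was fitted to ωB97M-V/def2-TZVPD, and a small network taught at that level on like steps corrected the electronic energies. Zero-point energy is left out of the electronic energies, and a hydrogen moves in this step. Gas-phase electronic energy is meant, counted from the first minimum. From there you pay a climb of 4.7 kcal/mol to the saddle point. One initial conformer underlies the barrier. On the barrier the forecaster offered 8.0 kcal/mol, which is 3.3 kcal/mol too high.

And the end of the step? The second minimum sits 19.5 kcal/mol below the first. For the end minus the start the guess was -4.0 kcal/mol, 15.5 kcal/mol too high.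

Which distances carry the step? Take the new metal-carbon bond first. Before the step Rh6-C3 is 2.44 Å, at the saddle point 2.20 Å, after the step 2.01 Å. On Rh6-C3 at the transition state the forecaster named 2.19 Å, which is 0.01 Å too short. Then follow the proton as it leaves C3. Before the step C3-H3 is 1.09 Å, at the saddle point 1.26 Å. The guess for C3-H3 at the transition state, 1.32 Å, was 0.06 Å too long. H3-O4 passes from 1.39 Å in the transition structure to 0.98 Å after the step. The angle C3-H3-O4 measures 167° in the transition structure.

What about the other atoms on the metal? Rh6-N1 goes from 2.24 Å before the step to 2.19 Å in the transition structure and to 2.18 Å after the step. Rh6-O5 goes from 2.04 Å through 2.07 Å at the transition state to 2.15 Å. The angle N1-Rh6-C3 runs from 77° at the saddle point to 79° after the step. At the transition state the angle O5-Rh6-C3 comes to 95°.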